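`C/[CH:8]=[N+:1](/C)[O-:4].O=C1OC[CH:6]=[CH:2]1>>C[C@@H:8]1[N:1](C)[O:4][C@@H:2]2C(=O)OC[C@H:6]12`

`C=C/[CH:8]=[N+:1](/C)[O-:4].O=C1OC[CH:6]=[CH:2]1>>C=C[C@H:8]1[N:1](C)[O:4][C@H:2]2C(=O)OC[C@@H:6]12`

As drawn, from left to right, either reaction is a 1,3-dipolar cycloaddition of a nitrone to an alkene.

The single change between the two structures lies on C8 of the nitrone: the methyl member carries a methyl group there, the vinyl member a vinyl group. In each nitrone, C8 bears that group and one hydrogen and is double-bonded to the cationic nitrogen N1, which also holds a methyl group and the anionic oxygen O4. The alkene partner, identical in both members, is an unsaturated lactone: a ring of five atoms made up of the carbonyl carbon, the ring oxygen, a methylene carbon and the alkene carbons C6 and C2. C2 stands next to the carbonyl carbon, and C6 next to the methylene carbon. In both reactions, C8-C6 and O4-C2 form as new bonds. No drawn bond breaks. C8-N1 drops to a single bond, C6-C2 drops to a single bond, and the formal charges on N1 and O4 vanish. The changed group sits directly on C8, an atom of a new bond. Each product is bicyclic: a ring of five atoms, O4, N1, C8, C6 and C2, is fused to the lactone ring through the carbon pair C6 and C2. The group on C8 stays in place in the product, and the double bond of the vinyl group is drawn unchanged.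

The energies at both levels rest on the geometries optimised at B3LYP-D3(BJ)/def2-SVP; every barrier below is an electronic energy in the gas phase; gaps of 1.0 kcal/mol or less are left uncalled; the zero of both barriers is the separated molecules. The barriers at B3LYP-D3(BJ)/def2-SVP are 10.4 kcal/mol for the methyl member and 11.7 kcal/mol for the vinyl member: the methyl member has the lower barrier, by 1.3 kcal/mol. At ωB97M-V/def2-TZVP, the methyl member has a barrier of 17.3 kcal/mol and the vinyl member one of 16.2 kcal/mol: the two lie 1.1 kcal/mol apart, and the vinyl member has the lower barrier. From B3LYP-D3(BJ)/def2-SVP to ωB97M-V/def2-TZVP the methyl member's barrier moves by +6.9 kcal/mol and the vinyl member's by +4.5 kcal/mol; the gap, the vinyl member's barrier less the methyl member's, goes from +1.3 kcal/mol to -1.1 kcal/mol: a move of 2.4 kcal/mol. Over 340 counted pairs, made of 432 reactions of this class, the same change of level moves a barrier by 5.3 kcal/mol in the median and a pair's gap by 0.6 kcal/mol, sizes without sign; eight of ten gaps move by 1.0 kcal/mol or less; 249 of the pairs have a gap that is called at B3LYP-D3(BJ)/def2-SVP: at ωB97M-V/def2-TZVP the order is kept in 214 of these, turned round in 1 and too close to call in 34; this pair is among those counted. If a further pair of this class is in question, the gap at B3LYP-D3(BJ)/def2-SVP carries over to ωB97M-V/def2-TZVP as it is, within 1.0 kcal/mol in eight cases of ten; against a gap's 0.6 kcal/mol, a barrier's own median move is 5.3 kcal/mol: twice as much or more; these numbers are on the change of level alone, not on how true either level is. Worked on this pair: a move of 2.4 kcal/mol, beyond the allowance of 1.0 kcal/mol; the methyl member has the lower barrier at B3LYP-D3(BJ)/def2-SVP and the vinyl member at ωB97M-V/def2-TZVP: the order turns.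

How often such an estimate holds was counted on some computed cases of the class; for further cases it may hold less often.

Each member's transition state is the exo one; the endo paths are not compared here.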